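`F/[CH:5]=[C:7](Cl)/[CH:4]=[CH:2]\[CH3:3]`

On the board we have a chain of five carbons, and we start with what sits where: a fluorine on C5, a chlorine on its neighbour C7, and at the other end of the chain a methyl group, C3, that carries H3: `F/[CH:5]=[C:7](Cl)/[CH:4]=[CH:2]\[CH3:3]>>F[CH2:5]/[C:7](Cl)=[CH:4]\[CH:2]=[CH2:3]`. Neither halogen sits on C3 or on its neighbour C2. Reading across the arrow, we see C5 holding both the fluorine and the former H3 on the right, and C3 has become a methylene end. The H3-C3 bond breaks and the H3-C5 bond forms. Along the chain, C3-C2 rises to a double bond and C4-C7 rises to a double bond, while C2-C4 drops to a single bond and C7-C5 drops to a single bond. The chlorine stays on C7 throughout.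

As drawn, from left to right, this step is a [1,5]-sigmatropic hydrogen shift.

The saddle point between these two structures and the minima on both sides were optimised at B3LYP-D3(BJ)/def2-SVP, and every other level we look at is a single point on those geometries. Before any number, we write our questions on the board. How high does the saddle point stand above the reactant? What does each of the other levels do to that height? How do the two ends of the path stand to each other? One convention comes first: unless something else is named, barriers are counted from the minimum at the reactant end of the path and given in electronic energy, in the gas phase, at B3LYP-D3(BJ)/def2-SVP.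

We take the shifts one at a time, and the barriers come afterwards. To begin, from B3LYP-D3(BJ)/def2-SVP to B3LYP/6-31G(d)//B3LYP-D3(BJ)/def2-SVP the barrier, counted from the minimum at the reactant end of the path, rises by 2.5 kcal/mol; both barriers are in electronic energy in the gas phase. Next, from B3LYP-D3(BJ)/def2-SVP to M06-2X/def2-TZVP//B3LYP-D3(BJ)/def2-SVP the barrier, counted from the minimum at the reactant end of the path, rises by 3.8 kcal/mol; both barriers are in electronic energy in the gas phase. For the remaining level, from B3LYP-D3(BJ)/def2-SVP to PBE0-D3(BJ)/def2-TZVP//B3LYP-D3(BJ)/def2-SVP the barrier, counted from the minimum at the reactant end of the path, moves by 1.0 kcal/mol: the two values count as about the same; both barriers are in electronic energy in the gas phase.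

Now the barriers themselves, in the same order, with the geometry's own level at the head. For the passage of H3 from C3 to C5, the calculation finds a barrier that comes to 33.5 kcal/mol above the minimum at the reactant end of the path, in electronic energy at B3LYP-D3(BJ)/def2-SVP in the gas phase. Beneath it on the board we write a barrier that comes to 36.0 kcal/mol above the minimum at the reactant end of the path, in electronic energy at B3LYP/6-31G(d)//B3LYP-D3(BJ)/def2-SVP in the gas phase. The next line carries a barrier that comes to 37.3 kcal/mol above the minimum at the reactant end of the path, in electronic energy at M06-2X/def2-TZVP//B3LYP-D3(BJ)/def2-SVP in the gas phase. The column closes with a barrier that comes to 32.5 kcal/mol above the minimum at the reactant end of the path, in electronic energy at PBE0-D3(BJ)/def2-TZVP//B3LYP-D3(BJ)/def2-SVP in the gas phase.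

That leaves the two ends of the path, `C/C=C\C(Cl)=C\F` and `C=C/C=C(/Cl)CF`. The hydrogen shift comes with a 3.0 kcal/mol reaction energy between the minima at the two ends of the path, in electronic energy at B3LYP-D3(BJ)/def2-SVP in the gas phase. Beneath it we write a 3.8 kcal/mol reaction energy between the minima at the two ends of the path, in electronic energy at B3LYP/6-31G(d)//B3LYP-D3(BJ)/def2-SVP in the gas phase. The next line carries a 1.8 kcal/mol reaction energy between the minima at the two ends of the path, in electronic energy at M06-2X/def2-TZVP//B3LYP-D3(BJ)/def2-SVP in the gas phase. The column closes with a 2.6 kcal/mol reaction energy between the minima at the two ends of the path, in electronic energy at PBE0-D3(BJ)/def2-TZVP//B3LYP-D3(BJ)/def2-SVP in the gas phase.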